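`[Cl:7][C:1][Cl:5].CC(=O)[C:9]#[C:2]C(F)(F)F`

The bonds to be made are C1-C9 and C1-C2, in this step: `[Cl:7][C:1][Cl:5].CC(=O)[C:9]#[C:2]C(F)(F)F>>CC(=O)[C:9]1=[C:2](C(F)(F)F)[C@:1]1([Cl:7])[Cl:5]`. The step drawn here, read from left to right, is an addition of a singlet carbene to an alkyne (a cyclopropene forms).

What are the two molecules on the left? One is dichlorocarbene, in which C1 carries Cl7 and Cl5 and has two bonds in all. The other is an open-chain alkyne, with C9 and C2 as its triply bonded carbons.

What sits at the reacting atoms? C9 bears an acetyl group, attached through its carbonyl carbon, with a methyl group at the far side of that carbonyl. C2 bears a trifluoromethyl group.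

What is the molecule on the right? It is a bicycle-free, single-ring cyclopropene: a three-membered ring made of C1, C9 and C2. C1 is the saturated corner of that ring and has four bonds as drawn.

Which bond changes its drawn order? C9-C2 is triple on the left and double on the right, where it forms the ring's unsaturated edge.

Does any bond break? The drawing shows none gone: every atom of the two molecules on the left stands in the one molecule on the right.

By reaction energy is meant the difference between the separate, relaxed molecules of the two sides; the comparison is of electronic energies in the gas phase; only the level of the energy changes: the geometries are those of B3LYP-D3(BJ)/def2-SVP. From M06-2X/def2-TZVP to ωB97M-V/def2-TZVP this step's reaction energy goes from -68.7 kcal/mol to -66.7 kcal/mol: a shift of +2.0 kcal/mol. For this class (239 counted steps), the median shift is +2.7 kcal/mol, with eight of ten between +1.9 kcal/mol and +3.4 kcal/mol; this step, one of those counted, lies inside that span. On a further step of the class, the reaction energy at ωB97M-V/def2-TZVP is estimated as the one at M06-2X/def2-TZVP plus 2.7 kcal/mol, give or take 0.8 kcal/mol, as far as that span reaches from the median; what the margin covers is the shift's spread among the counted steps, not the error of either level. For this step the rule yields -68.7 kcal/mol plus 2.7 kcal/mol, that is -66.0 kcal/mol; the value computed at ωB97M-V/def2-TZVP is -66.7 kcal/mol, a gap of 0.7 kcal/mol, inside the margin.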